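Bonds to be made and broken, by the labels in `c1ccc([C:6](/[CH:1]=[CH:7]\[CH:9]=[CH2:2])=[CH2:8])nc1>>c1ccc([C:6]2=[CH:1][CH:7]=[CH:9][CH2:2][CH2:8]2)nc1`, are where these notes start. The step drawn here, read from left to right, is a 6 pi electrocyclic ring closure.

C2-C8 forms, and it is the one new bond between atoms that share no bond in the reactant. No bond is lost altogether: the other five changes on the list are changes of order. C9-C7 rises to a double bond, and C1-C6 rises to a double bond. C2-C9 drops to a single bond, C7-C1 drops to a single bond, and C6-C8 drops to a single bond.

Now the molecules. The reactant `[CH2:2]=[CH:9]/[CH:7]=[CH:1]\[C:6](=[CH2:8])c1ccccn1` is an open chain of six carbons, running C8, C6, C1, C7, C9, C2. Its three double bonds are C6-C8, C7-C1 and C2-C9, and the single bonds C1-C6 and C9-C7 stand between them. As drawn, the C7-C1 double bond is cis: C6 and C9 stand on the same side of it.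

The two chain ends, C2 and C8, are both unsubstituted methylene ends with two hydrogens each. C1, C7 and C9 carry one hydrogen each. C6 is the only substituted chain atom: it bears a pyridine ring, joined through the ring carbon next to the nitrogen. None of the pyridine ring's bonds is on the list of changes.

The product `[CH:7]1=[CH:9][CH2:2][CH2:8][C:6](c2ccccn2)=[CH:1]1` has a new six-membered carbocycle closed by C2-C8, with C2 and C8 now ring methylene groups and the pyridine ring still on C6.

On geometries from B3LYP-D3(BJ)/def2-SVP throughout: electronic energies in the gas phase, with barriers from the reactant at its lowest located minimum. From M06-2X/def2-TZVP to ωB97M-V/def2-TZVP this step's barrier goes from 26.8 kcal/mol to 27.0 kcal/mol: by +0.2 kcal/mol. In its class, 171 steps computed alike, the same change comes to -0.4 kcal/mol in the median and to between -1.0 kcal/mol and +0.2 kcal/mol in eight of ten: this step lies at the upper edge of that span. Between M06-2X/def2-TZVP and ωB97M-V/def2-TZVP the class's median move is small, -0.4 kcal/mol: on a next step of this class computed alike it is the allowance that counts: 0.6 kcal/mol around the barrier at M06-2X/def2-TZVP with the median added, as in eight of ten or more of these steps. Held against this step: the sum, 26.4 kcal/mol, lies 0.6 kcal/mol from the barrier at ωB97M-V/def2-TZVP, 27.0 kcal/mol: inside the allowance.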